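What has to be made and broken, bond by bond, to get from the two molecules to the product in `O=c1o[cH:2][cH:7][cH:6][cH:8]1.C/[CH:1]=[CH:5]/Br>>C[C@@H:1]1[C@@H:2]2OC(=O)[C@@H:8]([CH:6]=[CH:7]2)[C@H:5]1Br`?

As drawn, from left to right, this step is a Diels-Alder reaction of a 2-pyrone with an alkene. Start with the new bonds: C8-C5 and C2-C1 form. Among the bonds of the two molecules, none breaks outright. Take the left side. The pyrone is a six-membered ring of five carbons and one oxygen, with a carbonyl group on a ring carbon next to that oxygen. C2 is bonded to the ring oxygen and C8 to the carbonyl carbon, and between them run C7 and C6, each carrying one hydrogen. Written with localised double bonds, the ring has them at C7-C2 and C8-C6. The partner is a propene bearing bromine: C5 carries the bromine and one hydrogen, C1 the methyl group and one hydrogen, and bromine and methyl lie trans across the C5-C1 double bond. The right side is one molecule, a bridged bicyclic lactone. C5-C1 drops to a single bond. C7-C2 drops to a single bond, C8-C6 drops to a single bond, and C6-C7 rises to a double bond. C2 and C8 are the bridgeheads, joined by three bridges of two atoms each: the ring oxygen with the carbonyl carbon, C7 with C6, and C1 with C5. C1, C2, C5 and C8 are stereocentres, each drawn with a set configuration.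

Electronic energies in the gas phase are used throughout; by reaction energy is meant the difference between the separate, relaxed molecules of the two sides; one set of geometries, optimised at B3LYP-D3(BJ)/def2-SVP, serves both levels. From B3LYP-D3(BJ)/def2-SVP to ωB97M-V/def2-TZVP this step's reaction energy goes from -26.4 kcal/mol to -31.1 kcal/mol: the reaction energy shifts by -4.7 kcal/mol. Among the 317 steps counted for this class, the shift has its median at -5.2 kcal/mol; -6.4 kcal/mol to -4.2 kcal/mol holds eight of ten; among those counted, this step lies inside that span. For a further step of this class, take 5.2 kcal/mol off its reaction energy at B3LYP-D3(BJ)/def2-SVP to estimate the one at ωB97M-V/def2-TZVP, with a margin of 1.2 kcal/mol (how far that span reaches from its median); that margin is on the change of level alone. On this step: -26.4 kcal/mol less 5.2 kcal/mol gives -31.6 kcal/mol, where ωB97M-V/def2-TZVP gives -31.1 kcal/mol; the difference, 0.5 kcal/mol, is inside the margin.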